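`COC/[CH:9]=[N+:2]1/CCC(=O)[N-:3]1.N#CC[N:4]=[CH2:1]`

A methoxymethyl group sits on C9, a carbonyl group sits next to N3, and a cyanomethyl group sits on N4 in the step as drawn: `COC/[CH:9]=[N+:2]1/CCC(=O)[N-:3]1.N#CC[N:4]=[CH2:1]>>COC[C@H:9]1[N:2]2CCC(=O)[N:3]2[N:4](CC#N)[CH2:1]1`. C1 is a bare methylene end. On the left, C9 is double-bonded to N2, which carries a formal plus charge, and N3, bonded to N2 in the same ring, carries a formal minus charge. Partner A is `COC/[CH:9]=[N+:2]1/CCC(=O)[N-:3]1`, which bears N2, N3 and C9, and partner B is `[CH2:1]=[N:4]CC#N`, which bears C1 and N4. As drawn, from left to right, this step is a 1,3-dipolar cycloaddition of an azomethine imine to an imine. This way round is one of two ways in which these two partners could add; calculation alone does not settle which way such partners take in an experiment.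

Two bonds form, C9-C1 and N3-N4. C9-N2 drops to a single bond, and C1-N4 drops to a single bond. The formal charges on N2 and N3 are gone on the right. Do the two new bonds come on at one pace? Which partner gives electrons, what does the bending cost, and how high is the pass?

How long are the forming bonds at the saddle point? The optimised exo transition state, with a single imaginary frequency of 472i cm-1, has lengths of 1.95 Å for C9-C1 and 2.24 Å for N3-N4 at the transition state. The ring in the product has a C9-C1 distance of 1.56 Å at the product end of the path and an N3-N4 distance of 1.37 Å.

How far has each bond come? By bond order is meant the Wiberg bond order in the IAO basis, by charge the IAO charge, at B3LYP-D3(BJ)/def2-SVP. The forming bonds show C9-C1 with a bond order of 0.53 at the transition state and N3-N4 with a bond order of 0.28. The two bonds drawn double on the left show C9-N2 with a bond order of 1.23 and C1-N4 with a bond order of 1.45. In terms of progress, C9-C1 stands at 54% of its change in bond order, and N3-N4 stands at 27% of its change in bond order. C9-C1 is further along than N3-N4 at the transition state. And the motion across the saddle point? C9-C1 makes up 84% of the stretching of the two forming bonds in the imaginary mode, and N3-N4 makes up 16% of the stretching of the two forming bonds in the imaginary mode.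

Where on the path does this structure lie? On average the two forming bonds stand at 41% of their change in bond order at the transition state, and this is a central transition state.

Which way does electron density move between the partners? Partner A has given up 0.15 e of charge at the transition state, and partner B has taken up 0.15 e of charge at the transition state. Among the frontier orbitals, the gap from the HOMO of partner B to the LUMO of partner A at B3LYP-D3(BJ)/def2-SVP, 5.9 eV, is larger than the gap from the HOMO of partner A to the LUMO of partner B at B3LYP-D3(BJ)/def2-SVP, 5.3 eV.

The questions now turn to energies. The level is ωB97M-V/def2-TZVP//B3LYP-D3(BJ)/def2-SVP in the gas phase, the energies are given in electronic energy and a barrier is counted from the complex of the two partners, unless something else is named. What does it cost to bend each partner into its shape at the saddle point? The electronic distortion energy of partner B at B3LYP-D3(BJ)/def2-SVP in the gas phase, 14.2 kcal/mol, is smaller than that of partner A, 22.2 kcal/mol. Against this cost stands an electronic interaction energy of -29.5 kcal/mol between the two distorted partners at the transition state at B3LYP-D3(BJ)/def2-SVP in the gas phase.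

How high is the pass itself? The calculation arrives at a barrier of 21.6 kcal/mol in electronic energy above the complex of the two partners at ωB97M-V/def2-TZVP//B3LYP-D3(BJ)/def2-SVP in the gas phase.

And where does the step end? The path closes with a -7.8 kcal/mol reaction energy in electronic energy between the minima at the two ends of the path at ωB97M-V/def2-TZVP//B3LYP-D3(BJ)/def2-SVP in the gas phase.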